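`CC(=O)c1ccc([C:1](/[CH:3]=[CH:7]\[O:5][C:9](C)=O)=[O:6])cc1`

Let us start with what the drawing gives us. C1 is a ketone carbon: it carries O6 and a benzene ring, and that ring bears an acetyl group at the para position. Beside C1 stands C3, joined by a double bond to C7, and C7 carries O5. O5 in turn carries C9, the carbonyl carbon of another acetyl group. We write the whole step out: `CC(=O)c1ccc([C:1](/[CH:3]=[CH:7]\[O:5][C:9](C)=O)=[O:6])cc1>>CC(=O)c1ccc(/[C:1](=[CH:3]/[CH:7]=[O:5])[O:6][C:9](C)=O)cc1`.

The step drawn here, read from left to right, is a 1,5-shift of an acyl group between the two oxygens of an enol ester of a 1,3-dicarbonyl compound.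

Reading across the arrow, O6-C9 forms and O5-C9 breaks. O6-C1 drops to a single bond and C1-C3 rises to a double bond. C3-C7 drops to a single bond and C7-O5 rises to a double bond.

The saddle point and the minima on both sides come from one optimisation, at B3LYP-D3(BJ)/def2-SVP, and every other level here is a single point on those geometries. So what does a change of level do to this one barrier? Which way does each shift go, and by how much? And what value does the reaction energy take at each level?

We fix our bookkeeping: barriers are counted from the reactant at its lowest located minimum; unless something else is named they are given in electronic energy, in the gas phase, at B3LYP-D3(BJ)/def2-SVP.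

We take the shifts ahead of the barriers, and we begin with the dispersion term: at B3LYP-D3(BJ)/def2-SVP, in electronic energy, the D3(BJ) dispersion term moves the barrier, counted from the reactant at its lowest located minimum, by 0.1 kcal/mol, which counts as about the same. Next we keep the functional of the geometry and change the basis set: going from B3LYP-D3(BJ)/def2-SVP to B3LYP-D3(BJ)/def2-TZVP//B3LYP-D3(BJ)/def2-SVP, in electronic energy in the gas phase, moves the barrier, counted from the reactant at its lowest located minimum, by 0.9 kcal/mol, which counts as about the same. Then another functional enters: going from B3LYP-D3(BJ)/def2-SVP to M06-2X/def2-TZVP//B3LYP-D3(BJ)/def2-SVP, in electronic energy in the gas phase, raises the barrier, counted from the reactant at its lowest located minimum, by 5.3 kcal/mol. One further functional remains, with two basis sets. For the first of them, going from B3LYP-D3(BJ)/def2-SVP to ωB97X-D/def2-SVP//B3LYP-D3(BJ)/def2-SVP, in electronic energy in the gas phase, raises the barrier, counted from the reactant at its lowest located minimum, by 3.6 kcal/mol. For the second, going from B3LYP-D3(BJ)/def2-SVP to ωB97X-D/6-311+G(d,p)//B3LYP-D3(BJ)/def2-SVP, in electronic energy in the gas phase, raises the barrier, counted from the reactant at its lowest located minimum, by 4.4 kcal/mol.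

Now the barriers themselves, in that same order. We start the column with a 13.3 kcal/mol barrier in electronic energy above the reactant at its lowest located minimum at B3LYP-D3(BJ)/def2-SVP in the gas phase. Beside it we write a 13.4 kcal/mol barrier in electronic energy above the reactant at its lowest located minimum at B3LYP/def2-SVP//B3LYP-D3(BJ)/def2-SVP in the gas phase. The next entry on the board is a 14.3 kcal/mol barrier in electronic energy above the reactant at its lowest located minimum at B3LYP-D3(BJ)/def2-TZVP//B3LYP-D3(BJ)/def2-SVP in the gas phase. Under that the calculation puts an 18.6 kcal/mol barrier in electronic energy above the reactant at its lowest located minimum at M06-2X/def2-TZVP//B3LYP-D3(BJ)/def2-SVP in the gas phase. The column ends with a 16.9 kcal/mol barrier in electronic energy above the reactant at its lowest located minimum at ωB97X-D/def2-SVP//B3LYP-D3(BJ)/def2-SVP in the gas phase and a 17.7 kcal/mol barrier in electronic energy above the reactant at its lowest located minimum at ωB97X-D/6-311+G(d,p)//B3LYP-D3(BJ)/def2-SVP in the gas phase.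

The board still has room for the two ends of the step, reactant against product, and we keep the order of levels. We write down a 1.1 kcal/mol reaction energy in electronic energy between the separate, relaxed molecules of the two sides at B3LYP-D3(BJ)/def2-SVP in the gas phase and a 1.5 kcal/mol reaction energy in electronic energy between the separate, relaxed molecules of the two sides at B3LYP/def2-SVP//B3LYP-D3(BJ)/def2-SVP in the gas phase. Beside these come a 2.1 kcal/mol reaction energy in electronic energy between the separate, relaxed molecules of the two sides at B3LYP-D3(BJ)/def2-TZVP//B3LYP-D3(BJ)/def2-SVP in the gas phase and a 2.5 kcal/mol reaction energy in electronic energy between the separate, relaxed molecules of the two sides at M06-2X/def2-TZVP//B3LYP-D3(BJ)/def2-SVP in the gas phase. The row ends with a 2.3 kcal/mol reaction energy in electronic energy between the separate, relaxed molecules of the two sides at ωB97X-D/def2-SVP//B3LYP-D3(BJ)/def2-SVP in the gas phase and a 3.5 kcal/mol reaction energy in electronic energy between the separate, relaxed molecules of the two sides at ωB97X-D/6-311+G(d,p)//B3LYP-D3(BJ)/def2-SVP in the gas phase.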